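Student: When somebody quotes a barrier for this ring closure, how far does the number depend on the level that was used?

Tutor: Start with the two molecules as drawn, `Br[C:4]([CH:3]=[C:6]=[O:5])=[O:7]` and `[CH2:10]=[O:1]`. In the first, C3 carries one hydrogen and stands between two carbons. On one side is C6, doubly bonded both to C3 and to O5. On the other side is C4, which bears the bromine and the doubly bonded O7. The second molecule is only the methylene carbon C10 doubly bonded to O1. The product `Br[C:4]1=[CH:3][C:6](=[O:5])[O:1][CH2:10][O:7]1` is a six-membered ring made of C4, C3, C6, O1, C10 and O7. To close it, O7-C10 forms and C6-O1 forms, two new bonds in the same step. Inside the chain C4-C3 rises to a double bond, while O7-C4 drops to a single bond, C3-C6 drops to a single bond and C10-O1 drops to a single bond. O5 stays outside the ring, and the bromine stays on C4.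

How high is the saddle point between these structures, and what does each level say of it? A convention comes before any energy: barriers are counted from the separated molecules; unless something else is named they are given in electronic energy, in the gas phase, at B3LYP-D3(BJ)/def2-SVP. The saddle point and the minima on both sides were optimised at that level, and every other level is a single point on those same geometries. There the step has a barrier of 0.5 kcal/mol in electronic energy above the separated molecules at B3LYP-D3(BJ)/def2-SVP in the gas phase, and the ring closure comes with a -23.9 kcal/mol reaction energy in electronic energy between the separate, relaxed molecules of the two sides at B3LYP-D3(BJ)/def2-SVP in the gas phase.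

Take next the level with the related name. It yields a barrier of 4.3 kcal/mol in electronic energy above the separated molecules at B3LYP/6-31G(d)//B3LYP-D3(BJ)/def2-SVP in the gas phase. As for the shift, going from B3LYP-D3(BJ)/def2-SVP to B3LYP/6-31G(d)//B3LYP-D3(BJ)/def2-SVP, in electronic energy in the gas phase, raises the barrier, counted from the separated molecules, by 3.8 kcal/mol. For the ring closure this level has a -20.2 kcal/mol reaction energy in electronic energy between the separate, relaxed molecules of the two sides at B3LYP/6-31G(d)//B3LYP-D3(BJ)/def2-SVP in the gas phase.

Then the remaining level, for which the computed result is a barrier of 6.8 kcal/mol in electronic energy above the separated molecules at ωB97X-D/def2-TZVP//B3LYP-D3(BJ)/def2-SVP in the gas phase. The ring closure comes here with a -22.6 kcal/mol reaction energy in electronic energy between the separate, relaxed molecules of the two sides at ωB97X-D/def2-TZVP//B3LYP-D3(BJ)/def2-SVP in the gas phase. Against the geometry's own level, going from B3LYP-D3(BJ)/def2-SVP to ωB97X-D/def2-TZVP//B3LYP-D3(BJ)/def2-SVP, in electronic energy in the gas phase, raises the barrier, counted from the separated molecules, by 6.4 kcal/mol.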